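Which groups sit on the reacting atoms, and what joins them? The reaction as drawn is `C[C:4](Cl)=[C:7]=O.C[C:8](Cl)=[C:2]=O>>C[C@:4]1(Cl)[C:7](=O)[C@@:8](C)(Cl)[C:2]1=O`. The step drawn here, read from left to right, is a [2+2] cycloaddition of two ketenes to a cyclobutane-1,3-dione.

What is each molecule? Both reactants are one compound, `CC(Cl)=C=O`, drawn twice under different labels. Its chain runs from a carbon that carries a methyl group and a chlorine atom, through a double bond to a further carbon, and on through a double bond to an oxygen atom. In one molecule the substituted carbon is C4 and the carbon bound to oxygen is C7. In the other molecule these are C8 and C2.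

What does each reacting atom bear? C4 and C8 each hold one methyl group and one chlorine atom. C7 and C2 each hold one oxygen atom and no other substituent. All the hydrogen atoms stand in the two methyl groups, and no atom carries a formal charge on either side of the arrow.

Which bonds change? The substituted carbon of each molecule bonds to the oxygen-bearing carbon of the other: C4-C2 forms, and C7-C8 forms. C4-C7 drops to a single bond, and C8-C2 drops to a single bond. Two bonds form, and none breaks.

What is new in the product? A ring of four carbon atoms runs through C4, C7, C8 and C2. C7 and C2 are now ring carbonyl carbons opposite each other, and C4 and C8 are now saturated, with a configuration drawn at each.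

Both barriers are electronic energies in the gas phase, counted from the separated molecules, on geometries from B3LYP-D3(BJ)/def2-SVP. This step's barrier reads 14.7 kcal/mol at B3LYP/def2-SVP and 6.8 kcal/mol at B3LYP-D3(BJ)/def2-SVP, a move by -7.9 kcal/mol. Eight of ten of the 99 steps of its class computed alike show a move between -8.0 kcal/mol and -4.8 kcal/mol, with a median of -6.1 kcal/mol: this step lies inside that span. The barrier at B3LYP/def2-SVP with the class's median added came within 1.9 kcal/mol of the barrier at B3LYP-D3(BJ)/def2-SVP in eight of ten or more of these steps: allow for as much on a next step of the class. For this step the sum is 8.6 kcal/mol and the barrier at B3LYP-D3(BJ)/def2-SVP 6.8 kcal/mol: 1.8 kcal/mol apart, within the allowance; taken as it is, the barrier at B3LYP/def2-SVP misses that at B3LYP-D3(BJ)/def2-SVP by 7.9 kcal/mol; this step is one of the 99 steps counted.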